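How far does the barrier of this step differ from one level of theory to another?

Let us begin with the drawing, because the structures come before any number: `O=c1o[cH:5][cH:6][cH:9][cH:2]1.C1CC1[C:1]#[CH:8]>>O=C1O[C@@H:5]2[CH:6]=[CH:9][C@H:2]1[CH:8]=[C:1]2C1CC1`. In the six-membered ring on the left, C5 is bonded to the ring oxygen and C2 to the carbonyl carbon, and C6 and C9 lie between them on the other side of the ring. In the alkyne, C1 carries the cyclopropyl group and C8 carries a hydrogen. Two bonds form, C2-C8 and C5-C1, and the ring oxygen and the carbonyl carbon end up as a bridge between C5 and C2. C9-C6 rises to a double bond, while C2-C9 and C6-C5 drop to single bonds. C8-C1, a triple bond in the alkyne, is a double bond in the product. As drawn, from left to right, this step is a Diels-Alder reaction of a 2-pyrone with an alkyne.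

In the calculation, the saddle point and the minima on both sides were optimised at B3LYP-D3(BJ)/def2-SVP, and each other level is a single point on those same geometries. That leaves three questions open. What does each other level do to the barrier of this one saddle point? How high is the barrier at each level? What reaction energy does each level assign?

Unless the sentence names something else, read every energy as electronic energy at B3LYP-D3(BJ)/def2-SVP in the gas phase and every barrier as measured from the separated molecules.

Take the shifts first, one functional after another, and within a functional one basis set after another. We start at B3LYP/6-31G(d). With B3LYP-D3(BJ)/def2-SVP as the reference, B3LYP/6-31G(d)//B3LYP-D3(BJ)/def2-SVP gives a barrier, counted from the separated molecules, that is 7.8 kcal/mol higher, in electronic energy in the gas phase. The next level of that family is B3LYP/def2-SVP. With B3LYP-D3(BJ)/def2-SVP as the reference, B3LYP/def2-SVP//B3LYP-D3(BJ)/def2-SVP gives a barrier, counted from the separated molecules, that is 8.6 kcal/mol higher, in electronic energy in the gas phase. Now turn to the second functional, beginning at M06-2X/6-311+G(d,p). With B3LYP-D3(BJ)/def2-SVP as the reference, M06-2X/6-311+G(d,p)//B3LYP-D3(BJ)/def2-SVP gives a barrier, counted from the separated molecules, that is 2.4 kcal/mol higher, in electronic energy in the gas phase. Its partner is M06-2X/def2-TZVP. With B3LYP-D3(BJ)/def2-SVP as the reference, M06-2X/def2-TZVP//B3LYP-D3(BJ)/def2-SVP gives a barrier, counted from the separated molecules, that is 4.0 kcal/mol higher, in electronic energy in the gas phase. The third functional comes in at ωB97X-D/def2-SVP. With B3LYP-D3(BJ)/def2-SVP as the reference, ωB97X-D/def2-SVP//B3LYP-D3(BJ)/def2-SVP gives a barrier, counted from the separated molecules, that is 3.3 kcal/mol higher, in electronic energy in the gas phase.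

Now for the barriers themselves, opening with the reference and then taking the others in the same order. With the saddle point and the minima on both sides kept as optimised at B3LYP-D3(BJ)/def2-SVP, the barrier in electronic energy above the separated molecules in the gas phase comes to 20.1 kcal/mol at B3LYP-D3(BJ)/def2-SVP, 27.9 kcal/mol at B3LYP/6-31G(d), 28.7 kcal/mol at B3LYP/def2-SVP, 22.5 kcal/mol at M06-2X/6-311+G(d,p), 24.1 kcal/mol at M06-2X/def2-TZVP and 23.4 kcal/mol at ωB97X-D/def2-SVP.

The reaction energies remain, in that same order of levels. The reference level assigns a reaction energy of -36.0 kcal/mol at B3LYP-D3(BJ)/def2-SVP in the gas phase, in electronic energy, between the separate, relaxed molecules of the two sides. The first family contributes a reaction energy of -28.5 kcal/mol at B3LYP/6-31G(d)//B3LYP-D3(BJ)/def2-SVP in the gas phase, in electronic energy, between the separate, relaxed molecules of the two sides, and then a reaction energy of -27.8 kcal/mol at B3LYP/def2-SVP//B3LYP-D3(BJ)/def2-SVP in the gas phase, in electronic energy, between the separate, relaxed molecules of the two sides. The second functional contributes a reaction energy of -36.3 kcal/mol at M06-2X/6-311+G(d,p)//B3LYP-D3(BJ)/def2-SVP in the gas phase, in electronic energy, between the separate, relaxed molecules of the two sides, and then a reaction energy of -33.9 kcal/mol at M06-2X/def2-TZVP//B3LYP-D3(BJ)/def2-SVP in the gas phase, in electronic energy, between the separate, relaxed molecules of the two sides. The third functional closes the series with a reaction energy of -42.5 kcal/mol at ωB97X-D/def2-SVP//B3LYP-D3(BJ)/def2-SVP in the gas phase, in electronic energy, between the separate, relaxed molecules of the two sides.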